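Look at the two reactants before anything else: `C[CH:8]([C:1](O)=[O:3])[C:4](C)(C)O` and water, `[OH2:5]`. What sits on the reacting atoms? C1 is the carbon of a carboxylic acid group, double-bonded to O3 and carrying a hydroxyl group. C8 is its neighbour, with one methyl group and one hydrogen. C4 is bonded to C8 and carries two methyl groups and a hydroxyl group. Water brings O5 and H5.

Now set the product beside them: `C[CH:8]([OH:5])[C:1](O)([OH:3])[C:4](C)(C)O`. Which bonds differ? C1-C4 forms, C8-O5 forms and O3-H5 forms. C4-C8 breaks and O5-H5 breaks. C1-O3 drops to a single bond. In the product C4 is attached to C1, C8 has the hydroxyl group made from O5, and C1 bears two hydroxyl groups. The reacting atoms make a ring of six at the saddle point.

What would you say of this with the structures alone? A forecaster tried exactly that. The forecaster reasoned that so many bonds changing in one transition state would be demanding, since the old carbon-carbon bond should be largely broken before the new one could be made. It reasoned that the methyl and hydroxyl groups on the shifting carbon would help only a little. The forecaster argued that a proton on the carbonyl oxygen should make the carboxyl carbon a better acceptor, so the proton transfer was expected to be further along than the carbon shift. The forecaster pictured the proton transfer, with no second water as relay, as a tight arrangement that would add to the cost. The new carbon-carbon contact was therefore expected to be long at the saddle point, and the new oxygen-hydrogen contact was expected to be fairly well made.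

How long are the five contacts? The calculation gives 1.84 Å for C1-C4 and 2.21 Å for C8-O5 and 1.65 Å for O3-H5 and 2.43 Å for C4-C8 and 1.01 Å for O5-H5 at the transition state. On the new carbon-carbon contact: the forecast of 2.10 Å for C1-C4 came out 0.26 Å too long. On the proton's new contact: the forecast of 1.25 Å for O3-H5 came out 0.40 Å too short.

Lengths of different kinds of bond are awkward to set side by side, and bond orders help you here. A word on what they mean: bond orders are Wiberg bond orders in the IAO basis and charges are IAO charges, at B3LYP-D3(BJ)/def2-SVP on the data set's geometries. How far has the carbon skeleton come? The calculation finds that C4-C8 has made 82% of its change in bond order at the transition state, and that C1-C4 has made 61% of its change in bond order. And the water? There O5-H5 has made 22% of its change in bond order, and O3-H5 has made 20% of its change in bond order. For the bond from water's oxygen to carbon, C8-O5 has made 25% of its change in bond order. On proton against carbon shift: the blind forecast that O3-H5 would be further along than C1-C4 at the transition state does not hold: at the transition state, C1-C4 is further along than O3-H5. The carbonyl group shows a bond order of 1.23 for C1-O3 at the transition state. Where does that place the saddle point between the two sides? According to the calculation, the several forming and breaking bonds have made 42% of their change in bond order on average, and the transition state is central.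

Where does the charge sit in this picture? The calculation gives C4 with a charge of 0.24 e at the transition state and C8 with a charge of 0.08 e.

Only now the energies, and you need the convention for them: unless something else is named, an energy here is an electronic energy at B3LYP-D3/TZVP in the gas phase, and a barrier is counted from the separate reactants, each as the data set optimised it on its own. Bond orders and charges are ours, at B3LYP-D3(BJ)/def2-SVP on the geometries of the RGD1 data set; the energies are that set's own, at B3LYP-D3/TZVP; the set assigned the saddle point to this reaction with a trained classifier, and it reports no path followed from it at a DFT level. How high is the climb? The calculation gives a barrier of 65.7 kcal/mol in electronic energy at B3LYP-D3/TZVP in the gas phase (above the separate reactants, each as the data set optimised it on its own). On that height: the blind forecast of 72.0 kcal/mol for the barrier in electronic energy at B3LYP-D3/TZVP in the gas phase (above the separate reactants, each as the data set optimised it on its own) came out 6.3 kcal/mol too high. How do the two sides compare? The calculation gives a reaction energy in electronic energy at B3LYP-D3/TZVP in the gas phase (between the molecules of the two sides, each as the data set optimised it on its own) that comes to 13.7 kcal/mol. For the way back it gives a 52.0 kcal/mol reverse barrier in electronic energy at B3LYP-D3/TZVP in the gas phase (above the product as the data set optimised it on its own).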